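`C[N+:7](=[CH2:3])[N-:8]C(=O)C(F)(F)F.C/[CH:4]=[CH:6]\C=O`

On seeing the structures, the forecaster reasoned that the trifluoroacetyl group on N8 should pull electron density out of the molecule that carries it. The step itself is drawn as `C[N+:7](=[CH2:3])[N-:8]C(=O)C(F)(F)F.C/[CH:4]=[CH:6]\C=O>>C[N:7]1[CH2:3][C@H:6](C=O)[C@H:4](C)[N:8]1C(=O)C(F)(F)F`. The step drawn here, read from left to right, is a 1,3-dipolar cycloaddition of an azomethine imine to an alkene. Partner A is `[CH2:3]=[N+:7](C)[N-:8]C(=O)C(F)(F)F`, which bears C3, N7 and N8, and partner B is `C/[CH:4]=[CH:6]\C=O`, which bears C4 and C6.

What can be read off the drawing? In partner A, the methylene end C3 is double-bonded to N7, which carries a methyl group and the formal positive charge. N8 is joined to N7, carries the formal negative charge and bears the trifluoroacetyl group. In partner B, C4 carries a methyl group and C6 carries the formyl group, and the two carbons share a double bond drawn cis. Two bonds form, C3-C6 and N8-C4. C3-N7 drops to a single bond, and C6-C4 drops to a single bond as well. The product is a five-membered ring.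

How high should the barrier be? The forecaster reasoned that such a partner A should be a weaker nucleophile than a simple alkyl-substituted one, and that this should raise the barrier. The formyl group on C6 was expected to lower the empty frontier orbital of partner B and to make C4 the electrophilic site. The cis arrangement of partner B was expected to add a cost around C4. The forecaster concluded that these two burdens would set the figure it named for the barrier.

What should the new bonds look like at the saddle point? The forecaster reasoned that N8-C4 should be shorter than C3-C6 since C4 should be the more activated carbon and forming nitrogen-carbon distances should tend to be shorter. The forecaster pictured a transition state that would stand central along the path.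

Now to the calculation, and to the height of the climb. Unless something else is named, an energy here is a free energy (harmonic, 1 M) at ωB97M-V/def2-TZVP on geometries from B3LYP-D3(BJ)/def2-SVP in the gas phase and a barrier is counted from the complex of the two partners. From that complex, the two partners face a barrier of 19.1 kcal/mol in free energy (harmonic, 1 M) above the complex of the two partners at ωB97M-V/def2-TZVP//B3LYP-D3(BJ)/def2-SVP in the gas phase. The blind forecast of 23.0 kcal/mol for the barrier in free energy (harmonic, 1 M) above the complex of the two partners at ωB97M-V/def2-TZVP//B3LYP-D3(BJ)/def2-SVP in the gas phase lies 3.9 kcal/mol over the calculated value.

What does it cost to bring each partner into its shape at the saddle point? The electronic distortion energy of partner B at B3LYP-D3(BJ)/def2-SVP in the gas phase, 10.5 kcal/mol, is smaller than that of partner A, 17.4 kcal/mol. On the other side of the account stands an electronic interaction energy of -26.3 kcal/mol between the two distorted partners at the transition state at B3LYP-D3(BJ)/def2-SVP in the gas phase. The path as a whole closes with a reaction energy that comes to -23.4 kcal/mol in free energy (harmonic, 1 M) between the minima at the two ends of the path at ωB97M-V/def2-TZVP//B3LYP-D3(BJ)/def2-SVP in the gas phase.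

How long are the new bonds at the saddle point, which on this path has the endo shape, with the formyl group s-cis to the C6-C4 double bond? The optimised structure has a C3-C6 distance of 2.24 Å at the transition state. The forecast of 2.25 Å for C3-C6 is 0.01 Å longer than the calculated value and counts as a hit. The second new bond comes with an N8-C4 distance of 2.14 Å. The forecast of 2.12 Å for N8-C4 is 0.02 Å shorter than the calculated value and counts as a hit. For comparison, the closed ring has a C3-C6 distance of 1.55 Å at the product end of the path and an N8-C4 distance of 1.48 Å.

Charges are IAO charges and bond orders are Wiberg bond orders in the IAO basis, at B3LYP-D3(BJ)/def2-SVP. With these in hand, where on the path does the saddle point stand? The two new bonds show C3-C6 with a bond order of 0.34 at the transition state and N8-C4 with a bond order of 0.36. The two drawn double bonds show C3-N7 with a bond order of 1.42 and C6-C4 with a bond order of 1.39. Along the path the bonds change in one stage, and along the path N8-C4 and C3-C6 change together. C3-C6 has made 35% of its change in bond order at the transition state, and N8-C4 has made 38% of its change in bond order. N8-C4 and C3-C6 are about equally far along at the transition state, with a synchronicity of 0.96 at the transition state. On average the two forming bonds stand at 36% of their change in bond order at the transition state. The blind forecast that the transition state would be central does not hold: the saddle point is early.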